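`C/[CH:8]=[C:5](O)\[C:9](N)=[CH:6]/O`

What can be read off the drawings before any number is asked for? Both members are open chains of four reacting carbons, C8, C5, C9 and C6. The hydroxy member is `C/[CH:8]=[C:5](O)\[C:9](N)=[CH:6]/O`, the amino member `C/[CH:8]=[C:5](O)\[C:9](N)=[CH:6]/N`. C8 bears a methyl group, C5 a hydroxy group, C9 an amino group. The one position that varies is the group on C6, and C6 is an atom that takes on a new bond: C6-C8 forms, giving a four-membered ring, as in `C/[CH:8]=[C:5](O)\[C:9](N)=[CH:6]/O>>C[CH:8]1[CH:6](O)[C:9](N)=[C:5]1O`.

What would one make of that change from the structures alone? The forecaster reasoned that the amino group on C6 would feed more electron density into the open chain than the hydroxy group would. It reasoned that this stabilisation of the starting diene would be given up as C6 turns toward C8. The forecaster thought that the hydroxy member would therefore forfeit less on the way to the saddle point. It reasoned further that an amino-bearing C6 would meet added repulsion on approaching C8. The forecaster expected the hydroxy member to have the lower barrier, by a clear margin.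

Before any energy can be weighed, its convention has to be known: what follows is electronic energy at ωB97M-V/def2-TZVP on geometries from B3LYP-D3(BJ)/def2-SVP in the gas phase wherever nothing else is named, with each barrier counted from the minimum at the reactant end of the path. On the question of which member, the blind forecast that the hydroxy member would have the lower barrier does not hold: the barrier in electronic energy above the minimum at the reactant end of the path at ωB97M-V/def2-TZVP//B3LYP-D3(BJ)/def2-SVP in the gas phase for the hydroxy member, 52.0 kcal/mol, is higher than that for the amino member, 50.9 kcal/mol. The barrier in electronic energy above the minimum at the reactant end of the path at ωB97M-V/def2-TZVP//B3LYP-D3(BJ)/def2-SVP in the gas phase of the hydroxy member lies 1.1 kcal/mol above that of the amino member. As to the size of the gap, the blind forecast of 2.0 kcal/mol for the gap by which the hydroxy member would lie below the other, both barriers taken in electronic energy above the minimum at the reactant end of the path at ωB97M-V/def2-TZVP//B3LYP-D3(BJ)/def2-SVP in the gas phase, came out 3.1 kcal/mol too large.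

What does the saddle point look like in each member? The bond to ask about is the one at the varied carbon: in the optimised structures C6-C8 at the transition state of the amino member, 2.32 Å, is longer than that bond at the transition state of the hydroxy member, 2.28 Å. Where along the path does it sit? By the calculation, the transition state is central in both members. Where does the step end? For the two cyclobutenes, the reaction energy in electronic energy between the minima at the two ends of the path at ωB97M-V/def2-TZVP//B3LYP-D3(BJ)/def2-SVP in the gas phase for the amino member, 7.4 kcal/mol, and that for the hydroxy member, 6.9 kcal/mol, are about the same.

How do the barriers stand on the geometry's own method? There the calculation gives a barrier for the hydroxy member of 50.5 kcal/mol in electronic energy above the minimum at the reactant end of the path at B3LYP-D3(BJ)/def2-SVP in the gas phase. Its counterpart is a barrier for the amino member of 48.7 kcal/mol in electronic energy above the minimum at the reactant end of the path at B3LYP-D3(BJ)/def2-SVP in the gas phase.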